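`CC(=O)OC[SiH2:2][C:9](C)=[O:4]`

Look at silicon first. Si2 carries two hydrogens, a methylene group and the carbonyl carbon C9, and that methylene group in turn carries the single-bonded oxygen of the ester group. What sits on C9? A methyl group, Si2, and O4 through a double bond. So O4 is bonded to C9, C9 is bonded to Si2, and Si2 and O4 share no bond.

Now take the step `CC(=O)OC[SiH2:2][C:9](C)=[O:4]>>CC(=O)OC[SiH2:2][O:4][C:9]C`. As drawn, from left to right, this step is a 1,2-shift of silicon from carbon to oxygen in an acylsilane. What changes as drawn? Si2-C9 breaks, Si2-O4 forms, and C9-O4 drops to a single bond. On the right you find C9 with two neighbours, its methyl group and O4, while the ester end of the molecule stays as it was drawn.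

What do you want to know about this step? How high does the saddle point stand above the reactant? When a colleague quotes "the barrier", which number is meant? Does that number stay put when the same geometries go to another level of theory? Does a continuum solvent move it? And where does the step end up?

You need a convention before any energy: the level is ωB97M-V/def2-TZVP//B3LYP-D3(BJ)/def2-SVP in the gas phase and the energies are given in electronic energy, unless something else is named; a barrier is counted from the reactant at its lowest located minimum. The saddle point then gives you a barrier in electronic energy above the reactant at its lowest located minimum at ωB97M-V/def2-TZVP//B3LYP-D3(BJ)/def2-SVP in the gas phase that comes to 29.8 kcal/mol.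

Is that the only number you can quote? Keep the geometries and change the level. The barrier in electronic energy above the reactant at its lowest located minimum in the gas phase, always with the saddle point and the minima on both sides as optimised at B3LYP-D3(BJ)/def2-SVP, comes to 36.0 kcal/mol at B3LYP-D3(BJ)/def2-SVP, 31.6 kcal/mol at M06-2X/6-31G(d), 36.5 kcal/mol at ωB97X-D/6-311+G(d,p), 35.9 kcal/mol at ωB97X-D/def2-SVP and 29.8 kcal/mol at ωB97M-V/def2-TZVP.

Now set the alternatives one at a time against the level that produced the geometries. Start here: in electronic energy in the gas phase, the change from B3LYP-D3(BJ)/def2-SVP to M06-2X/6-31G(d)//B3LYP-D3(BJ)/def2-SVP lowers the barrier, counted from the reactant at its lowest located minimum, by 4.4 kcal/mol. Then take the next one: in electronic energy in the gas phase, the change from B3LYP-D3(BJ)/def2-SVP to ωB97X-D/6-311+G(d,p)//B3LYP-D3(BJ)/def2-SVP moves the barrier, counted from the reactant at its lowest located minimum, by 0.5 kcal/mol, which counts as about the same. And the one after it? In electronic energy in the gas phase, the change from B3LYP-D3(BJ)/def2-SVP to ωB97X-D/def2-SVP//B3LYP-D3(BJ)/def2-SVP moves the barrier, counted from the reactant at its lowest located minimum, by 0.1 kcal/mol, which counts as about the same.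

Leave the level there and turn to the surroundings, with one solvent under two continuum models. Take the first model: going from the gas phase to a conductor-like polarizable continuum model of acetonitrile at B3LYP-D3(BJ)/def2-SVP, in electronic energy, raises the barrier, counted from the reactant at its lowest located minimum, by 1.2 kcal/mol. What does the second model say? Going from the gas phase to the SMD (solvation model based on density) continuum model of acetonitrile at B3LYP-D3(BJ)/def2-SVP, in electronic energy, raises the barrier, counted from the reactant at its lowest located minimum, by 1.1 kcal/mol.

Now try the other solvent, again under both models. Going from the gas phase to a conductor-like polarizable continuum model of toluene at B3LYP-D3(BJ)/def2-SVP, in electronic energy, moves the barrier, counted from the reactant at its lowest located minimum, by 0.7 kcal/mol, which counts as about the same. Then, for the second model, going from the gas phase to the SMD (solvation model based on density) continuum model of toluene at B3LYP-D3(BJ)/def2-SVP, in electronic energy, moves the barrier, counted from the reactant at its lowest located minimum, by 0.8 kcal/mol, which counts as about the same.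

And where does the step lead? The step has a 30.3 kcal/mol reaction energy in electronic energy between the minima at the two ends of the path at B3LYP-D3(BJ)/def2-SVP in the gas phase. The path has a 23.4 kcal/mol reaction energy in electronic energy between the minima at the two ends of the path at ωB97M-V/def2-TZVP//B3LYP-D3(BJ)/def2-SVP in the gas phase.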